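The first thought on seeing `Clc1ccc([CH2:7][C:8](=[O:9])[N-:1][Cl:2])cc1>>Clc1ccc([CH2:7][N:1]=[C:8]=[O:9])cc1.[Cl-:2]` would be of a single collapse of the anion, in which carbon would move to nitrogen and chloride would leave. The step drawn here, read from left to right, is a Hofmann rearrangement of an N-haloamide anion to an isocyanate and a halide ion.

The drawn structures fix the atoms involved. C7 is a methylene carbon that bears a chlorinated benzene ring and is bonded to C8. C8 carries O9 and N1, and N1 carries Cl2 and the formal negative charge. Across the arrow, C7-C8 and N1-Cl2 break, C7-N1 forms, and C8-N1 rises to a double bond. O9 stays on C8, and chlorine leaves as an ion.

The forecaster reasoned that the anionic nitrogen would push electron density into the nitrogen-chlorine bond. The forecaster pictured the migrating carbon sliding across to fill the electron deficiency developing at nitrogen. The forecaster argued that a benzylic carbon would migrate reasonably well because the aryl ring could stabilise partial positive character at that carbon. It reasoned that the chlorine on the ring would mildly weaken that donation. The forecaster assumed that the surrounding medium would stabilise the departing chloride and that this would bring the barrier down. From these points the forecaster inferred a value for the barrier.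

The forecaster judged chloride an adequate leaving group but not an excellent one, so the cleavage at nitrogen would have to go quite far before the migration was strongly developed. The nitrogen-chlorine bond should therefore be clearly stretched at the transition state, since its cleavage would lead the process. The bond between the two carbons should be only partly broken. The forecaster concluded that the transition state would be central overall, since the loss of chloride would be advanced while the carbon shift would stand roughly midway.

How high is the climb from the anion? Unless something else is named, an energy here is an electronic energy at M06-2X/def2-TZVP on geometries from B3LYP-D3(BJ)/ma-def2-SVP (with p functions on hydrogen) in a conductor-like polarizable continuum model of water, and a barrier is counted from the minimum at the reactant end of the path; the geometries were optimised in that medium too. The calculation gives a barrier of 21.7 kcal/mol in electronic energy above the minimum at the reactant end of the path at M06-2X/def2-TZVP//B3LYP-D3(BJ)/ma-def2-SVP (with p functions on hydrogen) in a conductor-like polarizable continuum model of water. The blind forecast of 24.0 kcal/mol for the barrier in electronic energy above the minimum at the reactant end of the path at M06-2X/def2-TZVP//B3LYP-D3(BJ)/ma-def2-SVP (with p functions on hydrogen) in a conductor-like polarizable continuum model of water came out 2.3 kcal/mol too high. The step as a whole carries a reaction energy in electronic energy between the minima at the two ends of the path at M06-2X/def2-TZVP//B3LYP-D3(BJ)/ma-def2-SVP (with p functions on hydrogen) in a conductor-like polarizable continuum model of water that comes to -37.2 kcal/mol.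

Next comes the geometry of the saddle point, beginning with the bond that the migrating carbon gives up. The anion has C7-C8 measuring 1.55 Å at the reactant end of the path, and the optimised saddle point has C7-C8 measuring 1.76 Å at the transition state. The forecast of 1.90 Å for C7-C8 came out 0.14 Å too long, which counts as a hit.

The bond to the leaving chlorine is the next question. The anion has N1-Cl2 measuring 1.82 Å at the reactant end of the path, and the saddle point has N1-Cl2 measuring 2.44 Å at the transition state. The forecast of 2.25 Å for N1-Cl2 came out 0.19 Å too short.

The new bond to nitrogen comes third, with C7-N1 measuring 2.13 Å and then C7-N1 measuring 1.45 Å at the product end of the path. The motion across the saddle point has a single imaginary frequency of 452i cm-1. Of the stretching of the three forming and breaking bonds in the imaginary mode, N1-Cl2 makes up 47%. Of the stretching of the three forming and breaking bonds in the imaginary mode, C7-C8 makes up 36%. Of the stretching of the three forming and breaking bonds in the imaginary mode, C7-N1 makes up 16%.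

Where does the electron density go on the way up? The charges are IAO charges and the bond orders are of Wiberg's kind, in the IAO basis, at B3LYP-D3(BJ)/ma-def2-SVP (with p functions on hydrogen). The anion carries -0.15 e on Cl2 at the reactant end of the path and -0.54 e on N1. The saddle point carries -0.72 e on Cl2 at the transition state and -0.34 e on N1. For the two carbons, the anion has -0.28 e on C7 at the reactant end of the path and 0.39 e on C8. At the saddle point they have -0.21 e on C7 at the transition state and 0.43 e on C8.

How far have the bonds come at the top of the climb? The bond order of C7-C8 at the transition state, 0.55, is larger than that of N1-Cl2, 0.32. Beside these two stand a C7-N1 bond order of 0.25 at the transition state, a C8-N1 bond order of 1.74 and an O9-C8 bond order of 1.60. N1-Cl2 stands at 66% of its change in bond order. C7-C8 stands at 40% of its change in bond order. C7-N1 stands at 24% of its change in bond order. At the transition state, N1-Cl2 is further along than C7-C8, and at the transition state, N1-Cl2 is further along than C7-N1. Along the path the bonds change in one stage, and along the path N1-Cl2 changes before C7-N1. The three forming and breaking bonds have made 43% of their change in bond order on average at the transition state, with a synchronicity of 0.74 at the transition state. On the overall position of the saddle point, the blind forecast that the transition state would be central holds: the transition state is central.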